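Across `C/[N:2]=[C:9](c1ccoc1)/[CH:4]=[CH:6]\[O:1][SiH:8](C)C>>C[N:2](/[C:9](c1ccoc1)=[CH:4]\[CH:6]=[O:1])[SiH:8](C)C`, which bonds have to be made and broken? N2-Si8 has to form and O1-Si8 has to break.

As drawn, from left to right, this step is a 1,5-shift of a silyl group from oxygen to nitrogen.

What does the reactant hold at and between the reacting atoms? Si8 sits on O1 and carries one hydrogen and two methyl groups. O1 is attached to C6, which bears one hydrogen and is joined by a double bond to C4. C4 also bears one hydrogen and is joined by a single bond to C9. C9 carries a furan ring, attached through a ring carbon that is not adjacent to the ring oxygen, and is double-bonded to N2. N2 bears one methyl group.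

What has to change along the chain from O1 to N2? N2-C9 drops to a single bond, C9-C4 rises to a double bond, C4-C6 drops to a single bond, and C6-O1 rises to a double bond.

What is new in the product? N2 now carries Si8 beside its methyl group and C9, and O1, free of silicon, forms an aldehyde group with C6.

Counted from the reactant at its lowest located minimum: electronic energies, gas phase, geometries from B3LYP-D3(BJ)/def2-SVP throughout. Between B3LYP/def2-SVP and B3LYP-D3(BJ)/def2-SVP this step's barrier moves by -0.8 kcal/mol: from 4.4 kcal/mol to 3.6 kcal/mol. The class's own record, 64 steps computed alike: a median move of -1.5 kcal/mol, eight of ten from -4.2 kcal/mol to -0.7 kcal/mol: this step lies inside that span. Here the allowance outweighs the class's median move, -1.5 kcal/mol; for a next step computed alike expect the barrier at B3LYP-D3(BJ)/def2-SVP within 2.7 kcal/mol of its barrier at B3LYP/def2-SVP plus the class's median: it held in eight of ten or more of these steps. This step's own barriers, 4.4 kcal/mol at B3LYP/def2-SVP and 3.6 kcal/mol at B3LYP-D3(BJ)/def2-SVP, differ by 0.8 kcal/mol; the class's median added gives a sum of 2.9 kcal/mol, 0.7 kcal/mol away: within the allowance. This step belongs to the 64 steps counted.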